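What sits on the reacting atoms? In the reactant `C[N:9](N)[C:6](C)(C)[N:4]=[C:7](N)N`, C6 is a saturated carbon that carries two methyl groups, the hydrazine nitrogen N9 and the imine nitrogen N4. N9 itself bears a methyl group and an amino group. N4 is doubly bonded to C7, and C7 carries two amino groups.

Which bonds have to change? In the product `C[N:9](N)[C:7](N)(N)[N:4]=[C:6](C)C`, N9 is attached to C7 and not to C6. C6-N9 breaks and N9-C7 forms. C7-N4 drops to a single bond, and C6-N4 rises to a double bond. N4 is bonded to both carbons on both sides, so the four reacting atoms N9, C6, N4 and C7 make up a ring of four atoms at the transition state.

What would one expect from the structures alone? The forecaster reasoned that the lone pair on N9 could bond to C7 while the old bond to C6 is released. It reasoned that this should make the shift easier, but that the small ring and its poor overlap should keep the barrier up. The forecaster thought the two methyl groups on C6 would stabilise positive character growing there as C6-N9 lengthens. The forecaster judged C7 to be a reluctant acceptor because of its two amino groups. From this it expected a dissociative transition state, with the breaking bond further along than the forming one and somewhat the longer of the two.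

How long are the two bonds at the saddle point? The calculation gives N9-C7 at 2.26 Å and C6-N9 at 2.29 Å at the transition state. On the forming bond: the forecast of 2.05 Å for N9-C7 came out 0.21 Å too short. On the breaking bond: the forecast of 2.15 Å for C6-N9 came out 0.14 Å too short, which counts as a hit.

How far has each bond come? A word on the quantities used: charges are IAO charges and bond orders are Wiberg bond orders in the IAO basis, at B3LYP-D3(BJ)/def2-SVP on the data set's geometries. On the bond to C7: N9-C7 has made 30% of its change in bond order at the transition state. On the bond to C6: C6-N9 has made 65% of its change in bond order. On the two compared: the blind forecast that C6-N9 would be further along than N9-C7 at the transition state holds: C6-N9 is further along than N9-C7 at the transition state.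

What of the two bonds to N4, and of the charge? The calculation gives C7-N4 with a bond order of 1.29 at the transition state and C6-N4 with a bond order of 1.44. For the positive character at the carbon with the methyl groups, it gives C6 with a charge of 0.21 e, beside N9 with a charge of -0.30 e.

Where does the saddle point stand between the two sides? On the whole, on average the two forming and breaking bonds stand at 48% of their change in bond order, and the saddle point is central.

How high is the barrier? A convention comes before any energy: unless something else is named, an energy here is an electronic energy at B3LYP-D3/TZVP in the gas phase, and a barrier is counted from the reactant as the data set optimised it on its own. The energies are the RGD1 data set's own, at B3LYP-D3/TZVP; the set assigned the saddle point to this reaction with a trained classifier and reports no path followed from it at a DFT level; bond orders and charges are ours, at B3LYP-D3(BJ)/def2-SVP on the data set's geometries. The calculation gives a barrier in electronic energy at B3LYP-D3/TZVP in the gas phase (above the reactant as the data set optimised it on its own) that comes to 56.7 kcal/mol. On that height: the blind forecast of 38.0 kcal/mol for the barrier in electronic energy at B3LYP-D3/TZVP in the gas phase (above the reactant as the data set optimised it on its own) came out 18.7 kcal/mol too low.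

How do the two sides compare? The calculation gives a reaction energy of 14.2 kcal/mol in electronic energy at B3LYP-D3/TZVP in the gas phase (between the molecules of the two sides, each as the data set optimised it on its own). For the way back it gives a reverse barrier of 42.6 kcal/mol in electronic energy at B3LYP-D3/TZVP in the gas phase (above the product as the data set optimised it on its own).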